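What lay before the forecaster was a pair of drawings, `C[CH:1]([CH:7](N)[OH:9])[N:6](C)O` and `CC(O)C(N)N(C)O`, a list of the bonds that change, and the method by which the step was to be treated. What it lacked was any energy, any length and any bond order of the saddle point.

What do the drawings say? In the starting molecule C1 carries a methyl group and the nitrogen N6, which itself bears a methyl and a hydroxyl group. Its neighbour C7 carries an amino group and the hydroxyl oxygen O9. On the other side of the arrow the two groups have changed places. C1-N6 breaks and C7-O9 breaks, while C7-N6 forms and C1-O9 forms. The four reacting atoms, C1, C7, N6 and O9, make up a ring of four atoms at the transition state.

How high would the barrier be? The forecaster reasoned that a four-centre exchange of this kind has poor overlap, since each migrating group moves sideways and not along the axis of the bond that it leaves. It expected both carbons to be partly flattened and both heteroatoms to bridge two carbons through weak partial bonds. The forecaster thought that the amino group on C7 and the methyl group on C1 could steady positive character on their carbons. It also thought that the lone pairs on N6 and O9 would let these atoms attack the carbon that they approach. The forecaster concluded that the barrier should come out under that for a migrating hydrogen or alkyl group, yet that it should still be a demanding one.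

Where would the saddle point sit, and how stretched would the old bonds be? The forecaster judged the two ends of the path to be close in energy. From this it expected a transition state in the middle of the path. The breaking bonds should then be stretched about as much as the forming ones.

Now to the calculation, beginning with geometry. The bond from C1 to nitrogen starts as C1-N6 at 1.47 Å at the reactant end of the path. At the saddle point the optimised structure has C1-N6 at 2.09 Å at the transition state. The forecast of 2.00 Å for C1-N6 is 0.09 Å shorter than the calculated value and counts as a hit.

The carbon-oxygen bond on the neighbouring carbon comes next. It begins as C7-O9 at 1.43 Å at the reactant end of the path, and the saddle point shows C7-O9 at 2.15 Å at the transition state. For this distance, the forecast of 1.98 Å for C7-O9 is 0.17 Å shorter than the calculated value.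

What of the two new bonds? The same structure has C7-N6 at 2.34 Å and C1-O9 at 1.95 Å. When the path is finished they stand as C7-N6 at 1.47 Å at the product end of the path and C1-O9 at 1.41 Å.

How much does the exchange cost? A convention is needed here: the level is ωB97M-V/def2-TZVP//B3LYP-D3(BJ)/def2-SVP in the gas phase and the energies are given in electronic energy, unless something else is named; a barrier is counted from the minimum at the reactant end of the path. The two minima are separated by a reaction energy of -4.1 kcal/mol in electronic energy between the minima at the two ends of the path at ωB97M-V/def2-TZVP//B3LYP-D3(BJ)/def2-SVP in the gas phase. The climb to the four-membered ring comes out as a 91.2 kcal/mol barrier in electronic energy above the minimum at the reactant end of the path at ωB97M-V/def2-TZVP//B3LYP-D3(BJ)/def2-SVP in the gas phase. On the height, the blind forecast of 52.0 kcal/mol for the barrier in electronic energy above the minimum at the reactant end of the path at ωB97M-V/def2-TZVP//B3LYP-D3(BJ)/def2-SVP in the gas phase lies 39.2 kcal/mol under the calculated value.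

How far has each bond come at the top? For what follows, bond orders are Wiberg bond orders in the IAO basis and charges are IAO charges, at B3LYP-D3(BJ)/def2-SVP. Of the two old bonds, C7-O9 stands at 80% of its change in bond order at the transition state, and C1-N6 stands at 67% of its change in bond order. Of the two new ones, C7-N6 stands at 18% of its change in bond order, and C1-O9 stands at 36% of its change in bond order. On average the four forming and breaking bonds stand at 50% of their change in bond order. As to the place of the saddle point on the path, the blind forecast that the transition state would be central holds: this is a central transition state.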